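Read from the left side of `C[C@H:8](c1ccccc1)/[CH:4]=[CH:9]\[CH:3]=[CH2:6]>>C/[C:8](c1ccccc1)=[CH:4]/[CH:9]=[CH:3]\[CH3:6]`, the carbon C8 carries a methyl group, a phenyl ring, the hydrogen H8 and the alkene carbon C4. As drawn, from left to right, this step is a [1,5]-sigmatropic hydrogen shift. C8 carries four different groups and is the one stereocentre of the reactant. From C4 the carbon chain runs on: C4 is doubly bonded to C9, C9 is singly bonded to C3, and C3 is doubly bonded to the terminal methylene carbon C6. The reactant is thus an open-chain conjugated diene, with C8 attached at C4. Each of C4, C9 and C3 bears one hydrogen, and C6 bears two. As drawn, the C4-C9 double bond is cis: C8 and C3 stand on the same side of it. The reacting atoms form a chain of five carbons, C8, C4, C9, C3 and C6, with H8 on one end and the methylene group on the other.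

Six bonds change. H8-C8 breaks and H8-C6 forms. C8-C4 rises to a double bond, and C9-C3 rises to a double bond. C4-C9 drops to a single bond, and C3-C6 drops to a single bond. The bonds of the phenyl ring and of the methyl group on C8 stand outside these changes. The product is an isomer of the reactant and a diene again, with its double bonds at C8-C4 and C9-C3. C8 bears the methyl group and the phenyl ring and has lost its hydrogen, and C6 is now a methyl group that holds the former H8. As drawn, the new C9-C3 double bond is cis, with C4 and C6 on the same side, and on the new C8-C4 double bond the phenyl ring stands cis to C9.

Both barriers are electronic energies in the gas phase, counted from the reactant at its lowest located minimum, on geometries from B3LYP-D3(BJ)/def2-SVP. This step's barrier reads 33.3 kcal/mol at B3LYP-D3(BJ)/def2-SVP and 35.0 kcal/mol at B3LYP-D3(BJ)/def2-TZVP, a move by +1.7 kcal/mol. Of its class 502 steps are computed alike: for them that move has a median of +1.4 kcal/mol, and eight of ten lie between +0.7 kcal/mol and +1.9 kcal/mol: this step lies inside that span. Add the class's median to a barrier at B3LYP-D3(BJ)/def2-SVP: in eight of ten or more of these steps the sum lay within 0.7 kcal/mol of the barrier at B3LYP-D3(BJ)/def2-TZVP; on a next step of the class allow for as much. Held against this step: the sum, 34.7 kcal/mol, lies 0.3 kcal/mol from the barrier at B3LYP-D3(BJ)/def2-TZVP, 35.0 kcal/mol: inside the allowance.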